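The forecaster thought at once of a cramped ring on seeing `CC(=O)C[C:6](=O)[CH2:4][CH3:9]` beside its products `CC(=O)C[CH:6]=O` and `[CH2:9]=[CH2:4]`. The ethyl group on the carbonyl carbon C6 leaves as ethylene, and its terminal hydrogen H9 ends on C6. C4-C6 breaks, C9-H9 breaks and C6-H9 forms. The four reacting atoms C6, C4, C9 and H9 close a ring of four at the transition state.

How high should the climb be? The forecaster reasoned that a hydrogen passing across so small a ring would find poor orbital overlap. It reasoned that the carbonyl oxygen on C6 would take no part in accepting the hydrogen. The forecaster judged the distant acetyl group to be a spectator. It therefore expected a barrier of the kind that goes with four-centre fragmentations.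

What should the geometry look like? The forecaster pictured the bond between C4 and C6 as strongly stretched at the saddle point. It expected the new bond from C6 to H9 to be only partly made there.

Where on the path should the saddle point lie? The forecaster argued that one carbon-carbon bond and one carbon-hydrogen bond would be traded for a carbon-hydrogen bond and a pi bond. It expected this to push the transition state toward the products, yet it guessed a central one.

Now the calculation, geometry first. It gives a saddle point with 1.24 Å for C6-H9 and 1.65 Å for C9-H9 and 1.78 Å for C4-C6 at the transition state. For reference it gives C4-C6 measuring 1.51 Å at the reactant end of the path and C9-H9 measuring 1.10 Å. The new bond ends as C6-H9 measuring 1.12 Å at the product end of the path.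

How far has each bond gone? Here by bond order is meant the Wiberg bond order in the IAO basis, by charge the IAO charge, at B3LYP-D3(BJ)/def2-SVP. According to the calculation, C9-H9 has made 77% of its change in bond order at the transition state, and C6-H9 has made 69% of its change in bond order. For the carbon-carbon bond, C4-C6 has made 38% of its change in bond order. The calculation also finds that along the path C9-H9 changes before C4-C6, and the path has a single stage.

Which motion carries the molecule over the top? The calculation gives a single imaginary frequency of 1114i cm-1. In that mode, C9-H9 makes up 65% of the stretching of the three forming and breaking bonds in the imaginary mode.

What does the crossing cost? For the energies, the level is ωB97M-V/def2-TZVP//B3LYP-D3(BJ)/def2-SVP in the gas phase and the energies are given in electronic energy, unless something else is named; a barrier is counted from the minimum at the reactant end of the path. The calculation gives a barrier of 87.5 kcal/mol in electronic energy above the minimum at the reactant end of the path at ωB97M-V/def2-TZVP//B3LYP-D3(BJ)/def2-SVP in the gas phase. Across the whole step it gives a reaction energy of 33.5 kcal/mol in electronic energy between the minima at the two ends of the path at ωB97M-V/def2-TZVP//B3LYP-D3(BJ)/def2-SVP in the gas phase.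

The guesses can now be taken one at a time. On the climb: the blind forecast of 85.0 kcal/mol for the barrier in electronic energy above the minimum at the reactant end of the path at ωB97M-V/def2-TZVP//B3LYP-D3(BJ)/def2-SVP in the gas phase came out 2.5 kcal/mol too low.

On the new bond to hydrogen: the blind forecast of 1.45 Å for C6-H9 at the transition state came out 0.21 Å too long.

On the carbon-carbon bond: the forecast of 2.15 Å for C4-C6 came out 0.37 Å too long.

On the place of the saddle point: the blind forecast that the transition state would be central does not hold: the saddle point is late.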